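Faced with `CC[N+:1](=[CH2:8])[O-:7].CC(C)C[C:5]#[CH:4]>>CC[N:1]1[CH2:8][C:5](CC(C)C)=[CH:4][O:7]1`, the opening thought goes to the five-membered ring of the product. As drawn, from left to right, this step is a 1,3-dipolar cycloaddition of a nitrone to an alkyne. Partner A is `[CH2:8]=[N+:1]([O-:7])CC`, which bears N1, O7 and C8, and partner B is `[CH:4]#[C:5]CC(C)C`, which bears C4 and C5. In the ring as drawn, N1 carries the ethyl group and is bonded to both C8 and O7, C5 carries the branched alkyl group, and C4 is bonded to O7. Two bonds form, C8-C5 and O7-C4. C8-N1 drops to a single bond, and the triple bond C5-C4 becomes the double bond of the ring.

From there the forecaster turned to the height of the step. The forecaster judged both partners to be unactivated. The forecaster reasoned that the linear alkyne should bend on its way to the product, and that this bending should cost distortion energy. The forecaster expected the branched alkyl group on C5 to lengthen C8-C5 slightly and to raise the barrier a little. The forecaster concluded with one figure for the barrier, counted from the complex of the two partners in the gas phase. The forecaster pictured both new bonds as still long at the saddle point, and it guessed a separate length for each. It expected the carbon-oxygen bond to be the longer of the two, because the oxygen end should be the more polar and more weakly bonding terminus. Since the formation of two new bonds should be strongly exothermic, the transition state should lie early.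

Three matters are then open for the calculation: the height of the step, the two lengths, and the look of the saddle point. For every energy quoted from here on, unless something else is named, an energy here is an electronic energy at ωB97M-V/def2-TZVP on geometries from B3LYP-D3(BJ)/def2-SVP in the gas phase and a barrier is counted from the complex of the two partners. The calculation describes a single saddle point between the two ends, and the path runs in one stage.

The energetic cost at that saddle point can be viewed from each partner in turn. The electronic distortion energy of partner B at B3LYP-D3(BJ)/def2-SVP in the gas phase, 10.4 kcal/mol, is smaller than that of partner A, 12.5 kcal/mol. Set against these costs stands an electronic interaction energy of -12.5 kcal/mol between the two distorted partners at the transition state at B3LYP-D3(BJ)/def2-SVP in the gas phase. Turning to the frontier orbitals of the two partners, the gap from the HOMO of partner B to the LUMO of partner A at B3LYP-D3(BJ)/def2-SVP, 6.6 eV, is smaller than the gap from the HOMO of partner A to the LUMO of partner B at B3LYP-D3(BJ)/def2-SVP, 7.2 eV.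

The height of the step comes next, and keeping the structures of the saddle point and of the minima on both sides as B3LYP-D3(BJ)/def2-SVP gave them, the barrier in electronic energy above the complex of the two partners in the gas phase is 17.8 kcal/mol at B3LYP-D3(BJ)/def2-SVP, 20.3 kcal/mol at B3LYP-D3(BJ)/def2-TZVP, 18.1 kcal/mol at PBE0-D3(BJ)/def2-TZVP, 21.4 kcal/mol at ωB97X-D/6-311+G(d,p) and 21.0 kcal/mol at ωB97M-V/def2-TZVP. The blind forecast of 15.5 kcal/mol for the barrier in electronic energy above the complex of the two partners at ωB97M-V/def2-TZVP//B3LYP-D3(BJ)/def2-SVP in the gas phase proved 5.5 kcal/mol too low. At the far end of the path lies the ring, with a reaction energy that comes to -41.1 kcal/mol between the minima at the two ends of the path, in electronic energy at ωB97M-V/def2-TZVP//B3LYP-D3(BJ)/def2-SVP in the gas phase.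

The geometry of the saddle point is the next matter, beginning with the carbon-carbon contact. The optimised structure has C8-C5 measuring 2.16 Å at the transition state. The forecast of 2.22 Å for C8-C5 proved 0.06 Å too long, which counts as a hit. The carbon-oxygen contact is a separate question, and here the computed structure shows O7-C4 measuring 2.10 Å. The forecast of 2.30 Å for O7-C4 proved 0.20 Å too long. The guess that the carbon-oxygen bond would be the longer of the two did not hold.

Lengths alone leave the look of the saddle point open, and the electronic structure supplies the remaining measures. For this purpose, by bond order is meant the Wiberg bond order in the IAO basis, by charge the IAO charge, at B3LYP-D3(BJ)/def2-SVP. The forming bonds appear as C8-C5 with a bond order of 0.36 at the transition state and O7-C4 with a bond order of 0.33. The bonds present in the partners from the outset stand as C8-N1 with a bond order of 1.39, C5-C4 with a bond order of 2.47 and N1-O7 with a bond order of 1.23. Expressed as progress, C8-C5 stands at 36% of its change in bond order, and O7-C4 stands at 30% of its change in bond order. The calculation assigns a synchronicity of 0.91 at the transition state. Across the pair, the two forming bonds have made 33% of their change in bond order on average at the transition state. The blind forecast that the transition state would be early holds: the transition state is early.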